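`CC[C-:3]([N+:4](C)=[CH2:5])[CH:6]=[C:8](C)[CH3:9]>>CC/[C:3]([N:4](C)[CH3:5])=[CH:6]/[C:8](C)=[CH2:9]`

`C[N+:4](=[CH2:5])[C-:3](C#N)[CH:6]=[C:8](C)[CH3:9]>>C[N:4]([CH3:5])/[C:3](C#N)=[CH:6]\[C:8](C)=[CH2:9]`

As drawn, from left to right, either reaction is a [1,6] shift of hydrogen from a methyl group, cis to the dipole on the far carbon of the vinyl group, to the methylene end of a vinyl azomethine ylide, giving an N-methyl-1-aminodiene.

Same in both reactions: the chain that carries the hydrogen. Each reactant is drawn with a positive charge on N4 and a negative charge on C3. N4 holds a methyl group, is bonded to C3, and has a double bond to the methylene carbon C5. C3 is bonded to C6, and C6 has a double bond to C8, which bears two methyl groups, one of them C9. H9 sits on C9 in the reactant and on C5 in the product: H9-C9 breaks and H9-C5 forms. C9-C8 rises to a double bond, C6-C3 rises to a double bond, C8-C6 drops to a single bond, and N4-C5 drops to a single bond.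

The one changed group stands on C3: an ethyl group in the ethyl member, a cyano group in the cyano member. C3 is an end of C6-C3 and holds neither end of the shifting hydrogen's bonds. It lies two bonds from C5 through N4 and three bonds from C9 through C6 and C8.

Each product is an uncharged diene. Its C3 bears the changed group and a dimethylamino group, made up of N4, its original methyl group and C5, now a methyl group too.

Which barrier is the lower is said only for gaps over 1.0 kcal/mol; electronic energy and the gas phase apply to every barrier here; one set of geometries, from B3LYP-D3(BJ)/def2-SVP, serves both levels; either member's barrier starts from the reactant at its lowest located minimum.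

At M06-2X/def2-TZVP, the ethyl member has a barrier of 9.0 kcal/mol and the cyano member one of 14.9 kcal/mol: the two lie 5.9 kcal/mol apart, and the ethyl member has the lower barrier.

At ωB97M-V/def2-TZVP the calculation gives 8.2 kcal/mol for the ethyl member and 14.4 kcal/mol for the cyano member; the gap is 6.2 kcal/mol, and the lower barrier is the ethyl member's.

The change from M06-2X/def2-TZVP to ωB97M-V/def2-TZVP moves the ethyl member's barrier by -0.8 kcal/mol and the cyano member's by -0.5 kcal/mol; taken as the cyano member's barrier less the ethyl member's, the gap is +5.9 kcal/mol at M06-2X/def2-TZVP and +6.2 kcal/mol at ωB97M-V/def2-TZVP, a move of 0.3 kcal/mol.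

Across 58 counted pairs of 63 reactions in this class, the sizes of the moves have these medians: 0.4 kcal/mol for a barrier, 0.3 kcal/mol for a gap; for eight of ten gaps the move is 0.4 kcal/mol or less; of the 32 pairs with a called gap at M06-2X/def2-TZVP the order is the same at ωB97M-V/def2-TZVP for 30, the other way round for none and too close to call for 2; this pair is among those counted.

For a further pair of this class, what the gap is at M06-2X/def2-TZVP serves as the estimate at ωB97M-V/def2-TZVP, and eight of ten stay within 0.4 kcal/mol of that; against a gap's 0.3 kcal/mol, a barrier's own median move is 0.4 kcal/mol: more, but not twice as much; what is counted is what the change of level does to a pair's gap, not the error of either level.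

The gap of this pair moves by 0.3 kcal/mol, which lies within the 0.4 kcal/mol that covers eight cases of ten; the pair's order holds: the ethyl member has the lower barrier at M06-2X/def2-TZVP and at ωB97M-V/def2-TZVP.

How often such an estimate holds was counted on some computed cases of the class; for further cases it may hold less often.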